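The first thought of the forecaster on seeing `CC(=O)N[c:2]1o[cH:9][cH:6][cH:5]1.COC(=O)[CH:1]=[O:7]>>COC(=O)[C@@H:1]1[C@H:9]2O[C@:2](NC(C)=O)([CH:5]=[CH:6]2)[O:7]1` was that the acetamido group on C2 should donate electron density into the ring. As drawn, from left to right, this step is a hetero-Diels-Alder reaction of a diene with a heterodienophile. Partner A is `CC(=O)N[c:2]1[cH:5][cH:6][cH:9]o1`, which bears C2, C5, C6 and C9, and partner B is `COC(=O)[CH:1]=[O:7]`, which bears C1 and O7.

Two bonds form, C9-C1 and C2-O7. C1-O7 drops to a single bond, C6-C5 rises to a double bond, and C9-C6 and C5-C2 drop to single bonds. The ring oxygen of partner A stays bonded to C2 and C9 and ends as a bridge between them. C2 keeps its acetamido group, and C1 keeps its ester group.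

The forecaster reasoned that the donation would make C9 the most nucleophilic carbon. The forecaster argued that the adjacent ester group would make the aldehyde carbon C1 strongly electrophilic. At the transition state C9-C1 should already be a substantially developed bond, and C2-O7 should still be long. The forecaster judged the transition state central overall because one bond should be advanced while the other should have hardly begun. The forecaster judged the furan ring a reluctant diene. It reasoned that the amide donor and the activated aldehyde of partner B would compensate for that reluctance. The forecaster reasoned that this balance would fix the height of the barrier.

The comparison begins with the geometry of the saddle point, which is endo and has the ester carbonyl s-trans to the reacting C1-O7 bond, with the reacting atoms forming a ring of six. In the optimised structure the calculation has C9-C1 measuring 1.81 Å at the transition state. The forecast of 2.02 Å for C9-C1 proved 0.21 Å too long. The other new bond stands with C2-O7 measuring 2.04 Å. The forecast of 2.65 Å for C2-O7 proved 0.61 Å too long. The opposite end of the path supplies the reference for both distances, with C9-C1 measuring 1.58 Å at the product end of the path and C2-O7 measuring 1.46 Å.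

Bond orders offer a second measure of the same structure, one that can be read against both ends of the path, and the charges are IAO charges and the bond orders are of Wiberg's kind, in the IAO basis, at B3LYP-D3(BJ)/def2-SVP. The saddle point carries a bond order of 0.64 for C9-C1 at the transition state and a bond order of 0.32 for C2-O7. C9-C1 stands at 68% of its change in bond order, and C2-O7 stands at 35% of its change in bond order. The two forming bonds have made 52% of their change in bond order on average. The blind forecast that the transition state would be central holds: the transition state is central. C9-C1 is further along than C2-O7 at the transition state, and the path runs in one stage. The other bonds of the ring register the change as well. Within partner A the structure has a bond order of 1.65 for C6-C5 at the transition state, a bond order of 1.16 for C9-C6 and a bond order of 1.17 for C5-C2. The carbonyl of partner B stands at a bond order of 1.31 for C1-O7.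

How much charge has crossed between the partners is the next question. Partner A has given up 0.40 e of charge at the transition state, and partner B has taken up 0.40 e of charge at the transition state. Two atoms of the new carbon-oxygen contact can be read individually, each against its value in the reactant. The calculation sets O7 with a charge of -0.35 e at the reactant end of the path beside O7 with a charge of -0.52 e at the transition state. At the other atom of that contact it sets C2 with a charge of 0.29 e at the reactant end of the path beside C2 with a charge of 0.40 e at the transition state.

Energy is the last question. For the energies that now come in, the setting, unless another is named: electronic energy, PBE0-D3(BJ)/def2-SVP//B3LYP-D3(BJ)/def2-SVP, the gas phase, with a barrier measured from the separated molecules. The frontier orbitals offer a way in, with the HOMO of partner A at -5.7 eV at B3LYP-D3(BJ)/def2-SVP and the LUMO of partner B at -2.5 eV at B3LYP-D3(BJ)/def2-SVP. The gap from the HOMO of partner A to the LUMO of partner B at B3LYP-D3(BJ)/def2-SVP, 3.1 eV, is smaller than the gap from the HOMO of partner B to the LUMO of partner A at B3LYP-D3(BJ)/def2-SVP, 7.2 eV. Taking up the saddle-point shapes has a price for both partners. The electronic distortion energy of partner B at B3LYP-D3(BJ)/def2-SVP in the gas phase, 19.4 kcal/mol, is smaller than that of partner A, 30.2 kcal/mol. The 30.2 kcal/mol of electronic energy to distort partner A, the 19.4 kcal/mol of electronic energy to distort partner B and the electronic interaction energy of -39.7 kcal/mol between them add up to the barrier of 9.9 kcal/mol in electronic energy above the separated molecules at B3LYP-D3(BJ)/def2-SVP in the gas phase. Going from the gas phase to the SMD (solvation model based on density) continuum model of acetonitrile at B3LYP-D3(BJ)/def2-SVP, in electronic energy, moves the barrier, counted from the separated molecules, by 0.6 kcal/mol: the two values count as about the same. For the step as a whole, the calculation gives a reaction energy that comes to -9.2 kcal/mol in electronic energy between the separate, relaxed molecules of the two sides at PBE0-D3(BJ)/def2-SVP//B3LYP-D3(BJ)/def2-SVP in the gas phase. One set of structures, the saddle point and the minima on both sides as optimised at B3LYP-D3(BJ)/def2-SVP, gives a barrier in electronic energy above the separated molecules in the gas phase of 9.9 kcal/mol at B3LYP-D3(BJ)/def2-SVP, 11.5 kcal/mol at M06-2X/6-311+G(d,p), 9.3 kcal/mol at M06-2X/6-31G(d), 12.4 kcal/mol at ωB97X-D/6-311+G(d,p) and 5.7 kcal/mol at PBE0-D3(BJ)/def2-SVP. The blind forecast of 14.0 kcal/mol for the barrier in electronic energy above the separated molecules at PBE0-D3(BJ)/def2-SVP//B3LYP-D3(BJ)/def2-SVP in the gas phase proved 8.3 kcal/mol too high.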